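How high is the barrier of this step, and how far does that number differ from one level of theory to the next?

Start with the bonds in `Cl[Si:6]Cl.C[SiH:4](C)c1cccc(C(F)(F)F)c1>>C[Si:4](C)(c1cccc(C(F)(F)F)c1)[SiH:6](Cl)Cl`: Si6-Si4 and Si6-H4 form, and Si4-H4 breaks. Now read the two sides of the drawing. On the left, Si6 carries two chlorine atoms and nothing else, while Si4 carries two methyl groups, a benzene ring with a trifluoromethyl group, and H4. On the right, Si6 holds its two chlorine atoms, Si4 and the former H4, and Si4 keeps its methyl groups and its ring.

The step drawn here, read from left to right, is an insertion of a silylene into the Si-H bond of a hydrosilane.

A barrier always belongs to some level, and your question needs that level named. The saddle point and the minima on both sides were optimised at B3LYP-D3(BJ)/def2-SVP, the geometry's own level. Every other level you meet here is a single point on those geometries.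

Three questions are open. How high is the saddle point above the separated molecules? What does each level give for the reaction energy? And how far does each barrier stand from the one at the geometry's own level?

The setting, unless another is named: electronic energy, B3LYP-D3(BJ)/def2-SVP, the gas phase, with a barrier measured from the separated molecules. For the saddle point of this step, the calculation arrives at an 11.6 kcal/mol barrier at B3LYP-D3(BJ)/def2-SVP in the gas phase, in electronic energy, above the separated molecules. For the step from left to right, it finds a -37.9 kcal/mol reaction energy at B3LYP-D3(BJ)/def2-SVP in the gas phase, in electronic energy, between the separate, relaxed molecules of the two sides.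

Now the single points, one functional after another, and within the first functional one basis set after another. The first of them assigns the saddle point a 12.0 kcal/mol barrier at M06-2X/6-311+G(d,p)//B3LYP-D3(BJ)/def2-SVP in the gas phase, in electronic energy, above the separated molecules. For the two sides of the step it gives a -36.3 kcal/mol reaction energy at M06-2X/6-311+G(d,p)//B3LYP-D3(BJ)/def2-SVP in the gas phase, in electronic energy, between the separate, relaxed molecules of the two sides. With B3LYP-D3(BJ)/def2-SVP as the reference, M06-2X/6-311+G(d,p)//B3LYP-D3(BJ)/def2-SVP moves the barrier, counted from the separated molecules, by no more than 0.4 kcal/mol, in electronic energy in the gas phase: the two values count as about the same.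

The second basis set assigns the saddle point a 12.7 kcal/mol barrier at M06-2X/6-31G(d)//B3LYP-D3(BJ)/def2-SVP in the gas phase, in electronic energy, above the separated molecules. For the two sides it gives a -35.8 kcal/mol reaction energy at M06-2X/6-31G(d)//B3LYP-D3(BJ)/def2-SVP in the gas phase, in electronic energy, between the separate, relaxed molecules of the two sides. With B3LYP-D3(BJ)/def2-SVP as the reference, M06-2X/6-31G(d)//B3LYP-D3(BJ)/def2-SVP gives a barrier, counted from the separated molecules, that is 1.1 kcal/mol higher, in electronic energy in the gas phase.

One functional remains. It assigns the saddle point an 11.7 kcal/mol barrier at ωB97X-D/6-311+G(d,p)//B3LYP-D3(BJ)/def2-SVP in the gas phase, in electronic energy, above the separated molecules. For the two sides it gives a -38.5 kcal/mol reaction energy at ωB97X-D/6-311+G(d,p)//B3LYP-D3(BJ)/def2-SVP in the gas phase, in electronic energy, between the separate, relaxed molecules of the two sides. With B3LYP-D3(BJ)/def2-SVP as the reference, ωB97X-D/6-311+G(d,p)//B3LYP-D3(BJ)/def2-SVP moves the barrier, counted from the separated molecules, by no more than 0.1 kcal/mol, in electronic energy in the gas phase: the two values count as about the same.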